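`CC[CH:2]([NH:5][CH3:6])[N:3](C)C`

Look at the groups around C2 in this reaction: `CC[CH:2]([NH:5][CH3:6])[N:3](C)C>>C[N:3](C)[CH3:6].[H]/[N:5]=[CH:2]\CC`. The bonds that change in this step: a carbon-nitrogen bond forms, two carbon-nitrogen bonds break and a carbon-nitrogen single bond becomes a double bond; the members of its class, steps that start from one molecule, drawn from a public data set and recomputed here, share this pattern. The class takes in which changing bonds share an atom and leaves out all else in a structure; in size the members go up to 10 non-hydrogen atoms. What does C2 carry? It has an ethyl group and one hydrogen, and its other two bonds run to nitrogen, to N3 and to N5. What do those two nitrogens bear? N3 is an amine nitrogen with two methyl groups beside C2. N5 carries one hydrogen and the methyl carbon C6 beside C2. Are any charges drawn? None: the reactant and both products are neutral, and the step starts from one molecule and ends in two. Which bonds change, then? C2-N3 breaks and N5-C6 breaks. C6-N3 forms, and C2-N5 rises to a double bond. Where are the reacting atoms at the saddle point? There C2, N3, C6 and N5 form a ring of four atoms. And what comes out? N3 now bears three methyl groups, and that molecule is trimethylamine, `CN(C)C`. The other product, `[H]/[N:5]=[CH:2]\CC`, is an imine: N5 now bears one hydrogen and the double bond to C2, and C2 bears the ethyl group, one hydrogen and that same double bond. The geometries come from B3LYP-D3(BJ)/def2-SVP; the barriers, electronic energies in the gas phase, count from the minimum at the reactant end of the path. At M06-2X/def2-TZVP this step's barrier is 89.8 kcal/mol, at ωB97M-V/def2-TZVP 88.2 kcal/mol: a move by -1.6 kcal/mol. That move has a median of -1.2 kcal/mol in its class (162 steps computed alike) and runs from -1.9 kcal/mol to -0.5 kcal/mol in eight of ten: this step lies inside that span. What carries over to a next step computed alike is the barrier at M06-2X/def2-TZVP plus the class's median, with an allowance of 0.7 kcal/mol, as an estimate of the barrier at ωB97M-V/def2-TZVP: it held in eight of ten or more of these steps. This step's own barriers, 89.8 kcal/mol at M06-2X/def2-TZVP and 88.2 kcal/mol at ωB97M-V/def2-TZVP, differ by 1.6 kcal/mol; with the median added the sum reads 88.6 kcal/mol and misses by 0.4 kcal/mol: within the allowance. This step is one of the 162 steps counted.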